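`O=[C:8]=[CH:1]F.Clc1ccccc1[CH:3]=[O:9]>>O=[C:8]1[C@H:1](F)[C@H:3](c2ccccc2Cl)[O:9]1`

`O=[C:8]=[CH:1]Cl.Clc1ccccc1[CH:3]=[O:9]>>O=[C:8]1[C@@H:1](Cl)[C@@H:3](c2ccccc2Cl)[O:9]1`

The two reactions drawn here belong to one class: read from left to right, each is a [2+2] cycloaddition of a ketene with a carbonyl compound to a beta-lactone.

One atom separates the two drawings: the fluoro member has fluorine on C1 of the ketene, and the chloro member has chlorine on that same carbon. This halogen is the one group that is changed. It sits directly on a reacting atom: C1 is one end of a new bond. Apart from the halogen, C1 carries one hydrogen and is double-bonded to C8, and C8 is double-bonded to an oxygen that stays a carbonyl oxygen throughout. The partner is the same in both members: an aromatic aldehyde, with the aldehyde carbon C3 on a benzene ring, double-bonded to O9, and a chlorine on the neighbouring ring carbon. That ring chlorine stands away from the reacting atoms and is identical in both members. Two bonds form, C1-C3 and C8-O9. No bond is drawn as breaking; C1-C8 drops to a single bond, and C3-O9 drops to a single bond. Each product holds a four-membered ring. Its ring atoms run C1, C3, O9, C8, with C1 bearing the halogen and a hydrogen, C3 bearing a hydrogen and the chlorophenyl ring, and C8 bearing the carbonyl oxygen.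

Both members' barriers are counted from the separated molecules; the geometries come from B3LYP-D3(BJ)/def2-SVP for both kinds of energy, the harmonic frequencies from the same level; a gap is called only where it is larger than 1.0 kcal/mol; the barriers are given at B3LYP-D3(BJ)/def2-SVP, in the gas phase, all of them; a free energy here means 298.15 K and an ideal gas at 1 atm for every molecule; at the saddle point the two molecules move as one: of two molecules' translation and rotation only one molecule's is left, and the free energy counts that loss where the electronic energy does not.

The fluoro member comes to a barrier of 6.5 kcal/mol in electronic energy, the chloro member to one of 11.3 kcal/mol: the fluoro member has the lower barrier, by 4.8 kcal/mol.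

The barriers in free energy are 20.4 kcal/mol for the fluoro member and 25.1 kcal/mol for the chloro member; the gap is 4.7 kcal/mol, and the lower barrier is the fluoro member's.

The fluoro member's barrier moves by +13.9 kcal/mol from electronic energy to free energy, the chloro member's by +13.8 kcal/mol; taken as the chloro member's barrier less the fluoro member's, the gap is +4.8 kcal/mol in electronic energy and +4.7 kcal/mol in free energy, a move of 0.1 kcal/mol.

Over 461 counted pairs, made of 357 reactions of this class, the median size of a barrier's move is 14.1 kcal/mol, that of a gap's move 0.3 kcal/mol; 0.8 kcal/mol or less is the move of eight gaps in ten; where the gap is called in electronic energy, in 338 pairs, the order holds in free energy in 325, turns in none and is too close to call in 13; this pair is among those counted.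

If a further pair of this class is in question, carry the gap over from electronic energy to free energy unchanged and allow 0.8 kcal/mol, which covers eight cases of ten; against a gap's 0.3 kcal/mol, a barrier's own median move is 14.1 kcal/mol: twice as much or more; these numbers leave aside how near the harmonic treatment comes to the truth.

With 0.1 kcal/mol, the move of this pair's gap lies within the allowance of 0.8 kcal/mol; the pair's order holds: the fluoro member has the lower barrier in electronic energy and in free energy.

How often such an estimate holds was counted on some computed cases of the class; for further cases it may hold less often.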